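I start from `FC(F)[C:7]#[N+:8][S-:5].FC(F)(F)/[N:1]=[CH:9]/c1ccccc1>>FC(F)[C:7]1=[N:8][S:5][N:1](C(F)(F)F)[C@@H:9]1c1ccccc1`. C7-C9 and S5-N1 have to form. No bond breaks outright. C9-N1 drops to a single bond, and C7-N8 is drawn triple on the left and double on the right. The product carries a five-membered ring. As drawn, from left to right, this step is a 1,3-dipolar cycloaddition of a nitrile sulfide to an imine. This way round is computed here as a rival to the other one; whether partners of these two kinds take it in an experiment is not said here. Partner A is `FC(F)[C:7]#[N+:8][S-:5]`, which bears S5, C7 and N8, and partner B is `FC(F)(F)/[N:1]=[CH:9]/c1ccccc1`, which bears N1 and C9.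

Now the groups. C7 carries the difluoromethyl group. C9 carries a phenyl ring and one hydrogen. N1 carries the trifluoromethyl group. That leaves me with open questions. Does the path stop anywhere on the way? How far has each new bond come at the saddle point? Which partner gives electrons? What does bending each partner cost?

I take the path itself next: the path has a single stage. The optimised saddle point has lengths of 2.05 Å for C7-C9 and 2.56 Å for S5-N1 at the transition state. The two bonds end as C7-C9 at 1.54 Å at the product end of the path and S5-N1 at 1.77 Å.

Lengths alone leave progress open, so I turn to bond orders; the charges are IAO charges and the bond orders are of Wiberg's kind, in the IAO basis, at B3LYP-D3(BJ)/def2-SVP. Here the bond order of C7-C9 at the transition state, 0.39, is larger than that of S5-N1, 0.27. In terms of progress, C7-C9 stands at 40% of its change in bond order at the transition state, and S5-N1 stands at 29% of its change in bond order. The two drawn multiple bonds show a bond order of 2.05 for C7-N8 and a bond order of 1.47 for C9-N1. Where does this place the saddle point? The saddle point is early.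

Next, the electrons. Partner A has given up 0.13 e of charge at the transition state, and partner B has taken up 0.13 e of charge at the transition state.

Before I touch the cost, I fix the convention: energies are given in enthalpy at ωB97M-V/def2-TZVP//B3LYP-D3(BJ)/def2-SVP in the gas phase, unless something else is named, and a barrier is counted from the separated molecules. What does each partner pay to reach its shape? The electronic distortion energy of partner B at B3LYP-D3(BJ)/def2-SVP in the gas phase, 8.4 kcal/mol, is smaller than that of partner A, 18.8 kcal/mol. Between the bent partners, the calculation finds an electronic interaction energy of -22.9 kcal/mol between the two distorted partners at the transition state at B3LYP-D3(BJ)/def2-SVP in the gas phase. The 18.8 kcal/mol of electronic energy to distort partner A, the 8.4 kcal/mol of electronic energy to distort partner B and the electronic interaction energy of -22.9 kcal/mol between them add up to the barrier of 4.3 kcal/mol in electronic energy above the separated molecules at B3LYP-D3(BJ)/def2-SVP in the gas phase.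

How high is the climb? The computed step has a barrier in enthalpy above the separated molecules at ωB97M-V/def2-TZVP//B3LYP-D3(BJ)/def2-SVP in the gas phase that comes to 9.4 kcal/mol. And where does the step end? It closes with a -38.5 kcal/mol reaction energy in enthalpy between the separate, relaxed molecules of the two sides at ωB97M-V/def2-TZVP//B3LYP-D3(BJ)/def2-SVP in the gas phase.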